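Look at the step and name the bonds to be made and broken by their atom labels: `O=[C:1]([CH:3]=[N+:9]=[N-:4])[CH2:5]Cc1ccc(F)cc1>>[N:4]#[N:9].O=[C:1]=[CH:3][CH2:5]Cc1ccc(F)cc1`. The step drawn here, read from left to right, is a Wolff rearrangement. What do you have on the left? One molecule, an alpha-diazo ketone. C1 is its carbonyl carbon, and C3 is the diazo carbon, which carries one hydrogen. N9 is bonded to C3 and bears a formal positive charge, while the terminal N4 bears a formal negative charge. C5 is a methylene carbon on C1, and it carries a para-fluorobenzyl group. What do you have on the right? Two molecules: dinitrogen, made of N9 and N4, and a ketene, with C1 as its central carbon between the oxygen and C3. Which bond is new on the product side? C5-C3 forms, and the methylene carbon C5 now stands on C3. Which bonds are gone? C5-C1 breaks, and C3-N9 breaks, which separates the two nitrogens from the carbon skeleton. What about the bonds that stay in place? In the drawing, C1-C3 rises to a double bond and N9-N4 rises to a triple bond. Neither product carries a formal charge on any atom.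

Throughout this class one molecule becomes two; each reaction energy is the difference between the separate, relaxed molecules of the two sides: what the product side has, less what the reactant side has; everything here is at B3LYP-D3(BJ)/def2-SVP in the gas phase, the geometries and harmonic frequencies too; each species counts as an ideal gas at 1 atm, 298.15 K. In electronic energy the reaction energy is -20.7 kcal/mol, in free energy -33.5 kcal/mol: this step's correction comes to -12.8 kcal/mol. By itself the entropy term is -10.9 kcal/mol: each of the two products has translation and rotation of its own, where the one reactant had a single share; the remaining -1.9 kcal/mol of the correction comes from zero-point energy and thermal enthalpy. Taking every class together, over 8,144 computed steps in which one molecule becomes two, none larger than 24 non-hydrogen atoms, the median of the corrections is -15.1 kcal/mol and four in five fall between -17.1 kcal/mol and -13.3 kcal/mol; without a class to go by, the estimate is the electronic reaction energy less 15.1 kcal/mol, give or take 2.0 kcal/mol. That margin comes from the steps counted, most of which lose a small molecule, and does not hold for every class: many steps that split a molecule take off about 18 kcal/mol. In this class by itself 110 steps are counted: a median correction of -12.7 kcal/mol, with four in five from -13.3 kcal/mol to -12.1 kcal/mol; this step's own correction lies inside that range. The class's rule gives a further step's reaction energy in free energy as its electronic reaction energy less 12.7 kcal/mol, give or take 0.6 kcal/mol (how far that range reaches from its median); neither margin says how accurate a reaction energy is at this level: each measures the spread of the correction. This step by the coarser rule: -35.8 kcal/mol, against -33.5 kcal/mol from the calculation, a gap of 2.3 kcal/mol, outside that rule's margin of 2.0 kcal/mol. The class's rule yields -20.7 kcal/mol less 12.7 kcal/mol, that is -33.4 kcal/mol, and leaves 0.1 kcal/mol to the computed -33.5 kcal/mol: inside the class's margin of 0.6 kcal/mol; the nearer estimate is the class's. This step's electronic reaction energy is better taken from ωB97M-V/def2-TZVP, which on the same geometries gives -31.8 kcal/mol.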